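The bonds to make in `C/[C:2](C1OCCO1)=[S+:6]\[O-:3].N#CC[C:5]#[CH:9]>>C[C@:2]1(C2OCCO2)[S:6][O:3][C:5](CC#N)=[CH:9]1` are C2-C9 and O3-C5. No bond is drawn as breaking outright: C2-S6 drops to a single bond, and the triple bond C9-C5 ends as a double bond. On the left, C2 carries a methyl group and the dioxolane ring and is double-bonded to S6, which holds O3. On the alkyne, C9 is the terminal carbon and C5 bears the methylene with the cyano group. The new bonds join C2 to C9 and O3 to C5, so a five-membered ring of C2, S6, O3, C5 and C9 closes in the product.

Anyone planning this reaction has a few plain questions. How high is the barrier? Counted from where? How much does that number move with the method used for the energy? And where does the step lead?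

The step drawn here, read from left to right, is a 1,3-dipolar cycloaddition of a sulfine (a thiocarbonyl oxide) to an alkyne. This sulfine has two forms, and this step starts from the one with the larger group on carbon across from the oxygen; its barrier and reaction energy count from that form alone.

Energies need a convention: unless something else is named, barriers are counted from the separated molecules and given in electronic energy, in the gas phase, at ωB97M-V/def2-TZVP//B3LYP-D3(BJ)/def2-SVP. The climb to the saddle point comes to a 21.6 kcal/mol barrier at ωB97M-V/def2-TZVP//B3LYP-D3(BJ)/def2-SVP in the gas phase, in electronic energy, above the separated molecules.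

Before reacting, the two molecules can sit together. Seen from there, the same saddle point stands at a 27.4 kcal/mol barrier at ωB97M-V/def2-TZVP//B3LYP-D3(BJ)/def2-SVP in the gas phase, in electronic energy, above the complex of the two partners.

The structures themselves were optimised at another level, and the same question goes to that level. There the calculation has an 11.3 kcal/mol barrier at B3LYP-D3(BJ)/def2-SVP in the gas phase, in electronic energy, above the separated molecules. Counted from the complex of the two partners the barrier in electronic energy at B3LYP-D3(BJ)/def2-SVP in the gas phase is 8.9 kcal/mol higher than counted from the separated molecules. One caution: in a basis of this size each partner borrows the other's basis functions once the two are close, which lowers the complex and the transition state by a few kcal/mol against the separated molecules (basis-set superposition).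

What happens when only the energy method changes and the geometries stay as they are? Level after level on the same structures (the saddle point and the minima on both sides, from B3LYP-D3(BJ)/def2-SVP), the barrier in electronic energy above the separated molecules in the gas phase reads 11.3 kcal/mol at B3LYP-D3(BJ)/def2-SVP, 18.7 kcal/mol at B3LYP/6-31G(d), 10.8 kcal/mol at PBE0-D3(BJ)/def2-SVP, 18.4 kcal/mol at PBE0-D3(BJ)/def2-TZVP and 21.6 kcal/mol at ωB97M-V/def2-TZVP.

Each of these can be set against the level of the geometries. From B3LYP-D3(BJ)/def2-SVP to B3LYP/6-31G(d)//B3LYP-D3(BJ)/def2-SVP the barrier, counted from the separated molecules, rises by 7.4 kcal/mol; both barriers are in electronic energy in the gas phase. Next, from B3LYP-D3(BJ)/def2-SVP to PBE0-D3(BJ)/def2-SVP//B3LYP-D3(BJ)/def2-SVP the barrier, counted from the separated molecules, moves by 0.5 kcal/mol: the two values count as about the same; both barriers are in electronic energy in the gas phase. And from B3LYP-D3(BJ)/def2-SVP to PBE0-D3(BJ)/def2-TZVP//B3LYP-D3(BJ)/def2-SVP the barrier, counted from the separated molecules, rises by 7.1 kcal/mol; both barriers are in electronic energy in the gas phase.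

That leaves the far end of the path, the ring itself. The step has a reaction energy of -58.9 kcal/mol at B3LYP-D3(BJ)/def2-SVP in the gas phase, in electronic energy, between the minima at the two ends of the path. It also has a reaction energy of -50.8 kcal/mol at ωB97M-V/def2-TZVP//B3LYP-D3(BJ)/def2-SVP in the gas phase, in electronic energy, between the minima at the two ends of the path.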